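Which bonds have to be made and broken, atom by atom, in the step `Fc1c(F)c(F)c([C:6]2=[CH:9][C@@H:3]3O[C@H:2]2[CH:7]=[CH:4]3)c(F)c1F>>Fc1c(F)c(F)c([C:6]#[CH:9])c(F)c1F.o1[cH:3][cH:4][cH:7][cH:2]1`? The step drawn here, read from left to right, is a retro-Diels-Alder loss of an alkyne from a 7-oxanorbornadiene to a furan.

C3-C9 and C2-C6 are the two bonds that break, and no bond forms between atoms that were apart in the reactant; every other change is a change of bond order among the same carbon atoms. The reactant is a bicycle with C2 and C3 as its bridgeheads. Three bridges link them: one oxygen atom, the two-carbon unit of C7 and C4, joined by a double bond, and the two-carbon unit of C6 and C9, also joined by a double bond. C2 is bonded to C6 and C7, C3 is bonded to C9 and C4, and each bridgehead bears one hydrogen. C7, C4 and C9 bear one hydrogen each. C6 bears no hydrogen: its substituent is the pentafluorophenyl ring, a benzene ring with fluorine on all five remaining positions. The carbon atoms C2, C6, C9, C3, C4 and C7 make up a six-membered ring, and the oxygen bridge divides it into two five-membered rings, each holding the oxygen.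

Loss of C3-C9 and C2-C6 separates the C6-C9 unit from the rest. That unit is the alkyne: C6-C9 rises to a triple bond, with the pentafluorophenyl ring on C6 and one hydrogen on C9. The five-membered ring of the oxygen, C2, C7, C4 and C3 becomes furan: C3-C4 and C7-C2 each rise to a double bond, and C4-C7 drops to a single bond.

Both barriers count from the reactant at its lowest located minimum, at B3LYP-D3(BJ)/def2-SVP in the gas phase, with geometries and harmonic frequencies of that level; in this class one molecule passes through the saddle point. Zero-point energy is what a molecule's vibrations keep at absolute zero; a barrier takes in its change from starting point to saddle point. This reaction's barrier: 35.4 kcal/mol in electronic energy, 32.6 kcal/mol with zero-point energy; the correction is -2.8 kcal/mol. 196 reactions of the class are counted: their median correction is -2.9 kcal/mol, and four of five run from -3.4 kcal/mol to -2.3 kcal/mol. What to try on a further reaction of the class: take off 2.9 kcal/mol, allow a margin of 0.6 kcal/mol; at least four cases in five stayed inside that. Here: 32.5 kcal/mol with the median correction, 32.6 kcal/mol by the calculation: 0.1 kcal/mol apart, inside the margin.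

How often such an estimate holds was counted on some computed cases of the class; for further cases it may hold less often.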